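Bonds to make and bonds to give up, read off `[CH:1]#[N+:5][NH-:4].O=[N+]([O-])c1ccc([C:9]#[CH:6])cc1>>O=[N+]([O-])c1ccc(-[c:9]2[cH:1][n:5][nH:4][cH:6]2)cc1`: C1-C9 and N4-C6 form, and no bond breaks outright. As drawn, from left to right, this step is a 1,3-dipolar cycloaddition of a nitrile imine to an alkyne.

The nitrile imine, `[CH:1]#[N+:5][NH-:4]`, is a chain of three atoms: C1 carries one hydrogen and is triple-bonded to N5, N5 bears the formal plus charge, and N4 carries one hydrogen and the formal minus charge. The chain has no substituents beyond those two hydrogens. The alkyne, `O=[N+]([O-])c1ccc([C:9]#[CH:6])cc1`, is terminal: C6 carries one hydrogen, C9 carries a benzene ring, and a triple bond joins the two. That ring has six carbons, with a nitro group para to the position that holds C9. Neither the nitro group nor the benzene ring appears among the bonds that change.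

The labels pair the ends: C1, the carbon end of the chain, goes to C9, the alkyne carbon with the ring on it, and N4, the nitrogen end, goes to C6, the terminal alkyne carbon. N5 is bonded to C1 and N4 on both sides of the arrow and gains no new partner. C1-N5 and C9-C6 stay bonded, and each stops being a triple bond, both ending as ring bonds.

The product, `O=[N+]([O-])c1ccc(-[c:9]2[cH:1][n:5][nH:4][cH:6]2)cc1`, has a new five-membered ring of C9, C1, N5, N4 and C6, with its two nitrogens side by side. C9 now bears the nitrophenyl group, C1 and C6 each keep one hydrogen, N4 keeps its hydrogen, N5 bears none, and the formal charges on N5 and N4 are gone.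

The geometries come from B3LYP-D3(BJ)/def2-SVP; the barriers, electronic energies in the gas phase, count from the separated molecules. 10.0 kcal/mol at M06-2X/def2-TZVP, 8.7 kcal/mol at ωB97M-V/def2-TZVP: this step's barrier moves by -1.3 kcal/mol between the two. The 103 steps of its class computed alike show -1.5 kcal/mol in the median for that change, eight of ten between -2.1 kcal/mol and -1.1 kcal/mol: this step lies inside that span. The barrier at M06-2X/def2-TZVP with the class's median added came within 0.6 kcal/mol of the barrier at ωB97M-V/def2-TZVP in eight of ten or more of these steps: allow for as much on a next step of the class. For this step too the sum came within the allowance: 8.5 kcal/mol, 0.2 kcal/mol from its barrier at ωB97M-V/def2-TZVP; without the median added the miss is 1.3 kcal/mol; this step is itself among the 103 steps counted.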